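In the ring of six atoms at the transition state of `CS[C:2](=[S:9])[O:5][C@@H:7](C(C)=O)[CH2:8]c1ccccc1>>CS[C:2]([SH:9])=[O:5].CC(=O)/[CH:7]=[CH:8]/c1ccccc1`, which bonds change, and what do the two sides of this step come to?

As drawn, from left to right, this step is a Chugaev elimination.

The ring is made up of H8, C8, C7, O5, C2 and S9, in that order. On the left stands one molecule, `CS[C:2](=[S:9])[O:5][C@H:7]([CH2:8]c1ccccc1)C(C)=O`: a ketone in which O5 ties C7 to the thiocarbonyl carbon C2, with S9 as the sulfur doubly bound to C2, and in which C8, the neighbour of C7, holds H8. C7 is a stereocentre and bears the acetyl group, and C8 bears the phenyl ring. On the right stand two molecules. The first, `CS[C:2](=[O:5])[SH:9]`, takes up C2, O5, S9 and H8: it is a thioacid with O5 as its carbonyl oxygen and the former H8 on S9. The second, `CC(=O)/[CH:7]=[CH:8]/c1ccccc1`, takes up C7 and C8: it is an enone, drawn trans, with the phenyl ring and the acetyl group on opposite sides of the double bond, and the stereocentre at C7 is gone. One bond is new: H8-S9 forms. Two bonds are lost: H8-C8 breaks and C7-O5 breaks. In the drawing, C8-C7 rises to a double bond, O5-C2 rises to a double bond, and C2-S9 drops to a single bond. The transition state is s-cis: the acetyl carbonyl group on C7 has its oxygen on the same side of its bond to C7 as the forming double bond C8-C7.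

The class is one in which one molecule becomes two; the level is B3LYP-D3(BJ)/def2-SVP in the gas phase, for geometries and harmonic frequencies too; both reaction energies are taken between the separate, relaxed molecules of the two sides, the reactant side's energy being taken off the product side's; each species counts as an ideal gas at 1 atm, 298.15 K. This step's reaction energy is 9.0 kcal/mol in electronic energy and -8.2 kcal/mol in free energy: a correction of -17.2 kcal/mol. By itself the entropy term is -13.5 kcal/mol: each of the two products has translation and rotation of its own, where the one reactant had a single share; the rest of the correction, -3.7 kcal/mol, is zero-point energy and thermal enthalpy. Whatever the class, over 8,144 computed steps in which one molecule becomes two, the largest with 24 non-hydrogen atoms, the corrections centre on a median of -15.1 kcal/mol, with four in five between -17.1 kcal/mol and -13.3 kcal/mol; for a similar step of a class not counted here: take 15.1 kcal/mol off its electronic reaction energy; margin 2.0 kcal/mol. The margin is too narrow for some kinds of splitting, though, which take off about 18 kcal/mol. The 152 steps counted for this class have their median correction at -18.1 kcal/mol, and four in five of the corrections lie between -19.3 kcal/mol and -17.2 kcal/mol; the step told here stands at the upper end of that range. For a further step of the class: take 18.1 kcal/mol off its electronic reaction energy to obtain the one in free energy; margin 1.2 kcal/mol, as far as that range reaches from the median; such a margin covers the correction alone and says nothing of how accurate either reaction energy is. The coarser rule, worked on this step, gives -6.1 kcal/mol where the calculation has -8.2 kcal/mol: 2.1 kcal/mol apart, outside the coarser rule's margin of 2.0 kcal/mol. With the class known, 9.0 kcal/mol less 18.1 kcal/mol comes to -9.1 kcal/mol, which leaves 0.9 kcal/mol to the computed -8.2 kcal/mol, inside the class's margin of 1.2 kcal/mol; of the two the class's rule lands nearer.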